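`C[N:4]([CH:2]=[O:7])[Si:1](C)(C)C>>C/[N:4]=[CH:2]/[O:7][Si:1](C)(C)C`

`C[C:2](=[O:7])[N:4](C)[Si:1](C)(C)C>>C/[C:2]([O:7][Si:1](C)(C)C)=[N:4]\C`

The two reactions drawn here belong to one class: read from left to right, each is a 1,3-shift of a silyl group from nitrogen to oxygen.

One group separates the two structures: C2 bears a hydrogen atom in the hydrogen member and a methyl group in the methyl member. Each reactant is an amide, a formamide in the hydrogen member and an acetamide in the methyl member. Its nitrogen, N4, carries a methyl group and a trimethylsilyl group, and its carbonyl carbon, C2, is double-bonded to O7. In both reactions the silicon atom Si1 changes partner: Si1-O7 forms and Si1-N4 breaks. N4-C2 rises to a double bond, and C2-O7 drops to a single bond. The changed group sits on C2, the atom between N4 and O7, and C2 itself neither gains nor loses a neighbour. That places the group next to both atoms that trade the silyl group. The products are silyl imidates, with the trimethylsilyl group on O7 and the methyl group still on N4.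

The energies at both levels rest on the geometries optimised at B3LYP-D3(BJ)/def2-SVP; the zero of both barriers is the reactant at its lowest located minimum; no lower barrier is named where the two lie within 1.0 kcal/mol; electronic energy and the gas phase hold for every barrier here. The hydrogen member's barrier stands at 20.7 kcal/mol and the methyl member's at 16.8 kcal/mol at B3LYP/def2-SVP; the gap is 3.9 kcal/mol, and the lower barrier is the methyl member's. The hydrogen member comes to a barrier of 21.4 kcal/mol at B3LYP-D3(BJ)/def2-SVP, the methyl member to one of 17.7 kcal/mol; the gap is 3.7 kcal/mol, and the lower barrier is the methyl member's. From B3LYP/def2-SVP to B3LYP-D3(BJ)/def2-SVP the hydrogen member's barrier moves by +0.7 kcal/mol and the methyl member's by +0.9 kcal/mol; taken as the methyl member's barrier less the hydrogen member's, the gap is -3.9 kcal/mol at B3LYP/def2-SVP and -3.7 kcal/mol at B3LYP-D3(BJ)/def2-SVP, a move of 0.2 kcal/mol. Over 244 counted pairs, made of 171 reactions of this class, the median size of a barrier's move is 1.0 kcal/mol, that of a gap's move 0.2 kcal/mol; 0.5 kcal/mol or less holds for eight of ten gaps; counted over the 166 pairs whose gap is called at B3LYP/def2-SVP: the same order at B3LYP-D3(BJ)/def2-SVP in 157, the other order in none, too close to call in 9; this pair is among those counted. Turning to a further pair of the class, take the gap at B3LYP/def2-SVP as the estimate of the gap at B3LYP-D3(BJ)/def2-SVP, usually to within 0.5 kcal/mol; against a gap's 0.2 kcal/mol, a barrier's own median move is 1.0 kcal/mol: twice as much or more; how true either level is lies outside these numbers. This pair's own move of the gap, 0.2 kcal/mol, lies within the 0.5 kcal/mol of eight in ten; the order of the two holds, with the methyl member the lower at B3LYP/def2-SVP as at B3LYP-D3(BJ)/def2-SVP.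

How often such an estimate holds was counted on some computed cases of the class; for further cases it may hold less often.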